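I begin with what the forecaster could see. It had the drawn structures, the list of bonds that change, and the questions asked. It had no number from any calculation. I put myself in the same seat and read the drawing myself.

The reactant is `C#[C:7][CH:1](C)[NH:3][C:4](C)=O`. C1 carries a methyl group, the ethynyl group through C7, and the nitrogen N3. N3 carries the acetyl carbon C4. The products are `[H]/[N:3]=[CH:1]/C` and `C#[C:7][C:4](C)=O`. So one molecule becomes two. I go through the bonds. C1-C7 breaks. N3-C4 breaks. C4-C7 forms. C1-N3 rises to a double bond. The four reacting atoms are C1, N3, C4 and C7, and they form a ring of four atoms at the transition state. The ethynyl group sits on C1 in the reactant and on C4 in the product.

Now the forecaster's reasoning, kept short. The forecaster reasoned that two strong single bonds are given up, one of them the amide bond. It reasoned that only one single bond and one carbon-nitrogen pi bond come back in return. The forecaster judged the overlap in a four-membered arrangement to be poor, so the barrier should be very high. The forecaster thought two things would soften it. The migrating alkynyl carbon could bridge through its pi system and could carry negative charge. The acyl carbon was thought to be electrophilic, and the nitrogen lone pair could push the alkynyl group out. Even so, the forecaster expected a value within the range it thought usual for four-centre carbon shifts. On geometry, the forecaster pictured C7 as largely detached from C1 at the transition state. It expected C7 to remain some distance from C4. The forecaster argued that an energy-costing step with a strongly stretched C1-C7 should have a late transition state.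

I now turn to the calculation.

The RGD1 data set reports no path followed from this saddle point at a DFT level; it assigned the saddle point to this reaction with a trained classifier. The saddle point and the energies are the set's: electronic energies at B3LYP-D3/TZVP in the gas phase, each side as the set optimised it, each molecule on its own. Ours, at B3LYP-D3(BJ)/def2-SVP on the set's geometries, are the bond orders (Wiberg, IAO basis) and the IAO charges.

I take the geometry first, one bond at a time. The new bond comes up for inspection, and the optimised saddle point has C4-C7 at 1.79 Å at the transition state. On this distance, the forecast of 1.95 Å for C4-C7 was 0.16 Å too long. Next I look at the bond from the ethynyl group to its old carbon. The same structure shows C1-C7 at 2.00 Å. The forecast of 2.20 Å for C1-C7 was 0.20 Å too long. I set the two side by side: C1-C7 at the transition state, 2.00 Å, is longer than C4-C7, 1.79 Å. The amide bond is the third one, and I find N3-C4 at 1.70 Å at the transition state.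

Lengths are one measure. Bond orders are another. For the ethynyl carbon I read a bond order of 0.58 for C4-C7 and a bond order of 0.37 for C1-C7. The remaining two sides of the ring show a bond order of 0.63 for N3-C4 and a bond order of 1.30 for C1-N3.

Now the energies. The reverse reaction faces a 54.3 kcal/mol reverse barrier above the separate products. Between the two sides the data set has a reaction energy that comes to 33.4 kcal/mol. The forward climb comes out as an 87.7 kcal/mol barrier above the reactant. As for that height, the blind forecast of 88.0 kcal/mol for the barrier was 0.3 kcal/mol too high, which counts as a hit.

One question remains: how far has each bond come at the saddle point? As shares of each bond's own change: C4-C7 has made 56% of its change in bond order at the transition state, C1-C7 has made 64% of its change in bond order, and N3-C4 has made 48% of its change in bond order. Averaged, the three forming and breaking bonds have made 56% of their change in bond order on average. On where the saddle point stands between the two sides, the blind forecast that the transition state would be late does not hold: this is a central transition state.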